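`C/[N:4]=[N+:9](\C)[N-:7]C.FC[C:5]#[CH:6]>>C[N:4]1[N:9](C)[N:7](C)[C:5](CF)=[CH:6]1`

`COC(=O)[N-:7]/[N+:9](C)=[N:4]/C.FC[C:5]#[CH:6]>>COC(=O)[N:7]1[N:9](C)[N:4](C)[CH:6]=[C:5]1CF`

One class holds both reactions shown: taken from left to right as drawn, either one is a 1,3-dipolar cycloaddition of an azimine to an alkyne.

Single change: the group on N7, methyl in the methyl member, methoxycarbonyl in the methoxycarbonyl member. Left-hand side, in both members: two separate molecules. One is the azimine, a chain of three nitrogens, N4, N9 and N7, drawn with a double bond N4-N9, a formal plus charge on N9 and a formal minus charge on N7; N4 and N9 each carry a methyl. The other is the alkyne, C5 triple-bonded to C6, with a fluoromethyl group on C5 and a hydrogen on C6. Right-hand side: one neutral molecule with a five-membered ring of N4, N9, N7, C5 and C6. New there: N4-C6 forms and N7-C5 forms. No bond breaks as drawn, but N4-N9 drops to a single bond, C6-C5 drops to a double bond, and both formal charges are gone. Now the changed group. In each member it stands directly on N7 on both sides, and N7 is an atom whose bonds change: on the left it is the charged chain end, on the right a ring nitrogen. In the methoxycarbonyl member the carbonyl carbon is the atom attached to N7, and the methoxy oxygen stands one atom out.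

One definition serves both members: right-hand side less left-hand side, taken between the separate, relaxed molecules of the two sides; structures are not part of the comparison: reactants and products are those optimised at B3LYP-D3(BJ)/def2-SVP for both levels; which member has the lower, that is the more negative, reaction energy is said only for differences above 1.0 kcal/mol; the four reaction energies are electronic energies, computed for the gas phase.

At B3LYP-D3(BJ)/def2-SVP the methyl member shows a reaction energy of -57.4 kcal/mol, the methoxycarbonyl member one of -68.4 kcal/mol; the difference comes to 11.0 kcal/mol, and the lower value belongs to the methoxycarbonyl member.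

At B3LYP-D3(BJ)/def2-TZVP, -48.7 kcal/mol is computed as the reaction energy of the methyl member, -57.7 kcal/mol as that of the methoxycarbonyl member; the methoxycarbonyl member's reaction energy is the lower of the two, by 9.0 kcal/mol.

The difference, the methoxycarbonyl member's reaction energy less the methyl member's, is what a formal exchange would cost or give: the methoxycarbonyl member's reaction forwards together with the methyl member's backwards.

On going from B3LYP-D3(BJ)/def2-SVP to B3LYP-D3(BJ)/def2-TZVP the reaction energy of the methyl member shifts by +8.7 kcal/mol, the one of the methoxycarbonyl member by +10.7 kcal/mol: the difference goes from -11.0 kcal/mol to -9.0 kcal/mol, a change of 2.0 kcal/mol.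

Within the class (570 counted pairs from 377 reactions), a reaction energy shifts by 9.5 kcal/mol in the median, a difference by 1.1 kcal/mol (sizes only); eight in ten differences change by 1.8 kcal/mol at most; a lower member can be named at B3LYP-D3(BJ)/def2-SVP in 447 pairs: at B3LYP-D3(BJ)/def2-TZVP the same member is lower in 411, the other in none, and the call is too close in 36; that count includes this pair.

On a further pair from this class, the difference at B3LYP-D3(BJ)/def2-TZVP can be put equal to the one at B3LYP-D3(BJ)/def2-SVP, a rule that is off by 1.8 kcal/mol or less eight times out of ten; the ranking is kept in 411 of 447 ranked pairs; single reaction energies are shifted at least twice as much, 9.5 kcal/mol against 1.1 kcal/mol in the median; what is measured is the change of level, not the error of either level.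

The rule, applied to this pair, misses by 2.0 kcal/mol, outside the 1.8 kcal/mol allowed; at B3LYP-D3(BJ)/def2-SVP as at B3LYP-D3(BJ)/def2-TZVP, the lower reaction energy belongs to the methoxycarbonyl member.

How often such an estimate holds was counted on some computed cases of the class; for further cases it may hold less often.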